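Student: How close does a forecast made from the drawn structures alone come to the calculated transition state of this step?

Let us begin with what the forecaster could see, and what not. It had the reaction `C=[CH:8][O:1][CH2:3][N:4](C)CN>>[O:1]=[CH2:3].C=[CH:8][N:4](C)CN`, the list of bonds that change, the method and the medium. It had no energy, no length and no bond order from the calculation.

The drawing itself says this much. In `C=[CH:8][O:1][CH2:3][N:4](C)CN` the vinyl carbon C8 is bonded to O1, O1 to the methylene carbon C3, and C3 to N4, which also carries a methyl group and an aminomethyl arm. N4-C8 forms, C8-O1 breaks and C3-N4 breaks. The vinyl group ends up on nitrogen in `C=[CH:8][N:4](C)CN`, and O1 and C3 leave as `[CH2:3]=[O:1]`. The reacting atoms O1, C3, N4 and C8 make up a ring of four atoms at the transition state.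

Now the reasoning. The forecaster argued that a thermal shift through four centres would offer poor orbital overlap, so the barrier should be high. It thought that the lone pair on nitrogen could push toward C8 and give some relief. It also reasoned that the lone pairs on oxygen would help as the carbonyl group develops. Against this, the forecaster judged the vinyl carbon to be rich in electrons, so attack there should not be easy. For the position of the transition state, the forecaster reasoned that the bonds given up and the bonds won would be a roughly even exchange, so the saddle point should lie near the middle of the path. For the geometry, it expected the breaking bond from C3 to N4 to be clearly stretched, and it expected the forming bond from N4 to C8 to be somewhat longer still, since it thought that bond formation at the vinyl carbon would trail the departure of the methylene unit.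

Next, the calculated geometry. The optimised saddle point has a single imaginary frequency of 534i cm-1, and the new bond stands with N4-C8 at 1.66 Å at the transition state. The forecast of 2.15 Å for N4-C8 was 0.49 Å too long. The bond between the methylene carbon and nitrogen starts with C3-N4 at 1.42 Å at the reactant end of the path, and the saddle point shows C3-N4 at 1.51 Å at the transition state. For this second length, the forecast of 2.05 Å for C3-N4 was 0.54 Å too long.

How far have the bonds come? A word on definitions: the charges are IAO charges and the bond orders are of Wiberg's kind, in the IAO basis, at B3LYP-D3(BJ)/def2-SVP. By that count, N4-C8 has covered 61% of the way to its product bond order at the transition state, and C3-N4 has covered 18% of the way to its product bond order. So the guess that bond formation at the vinyl carbon would trail the departure of the methylene unit does not hold. Over the whole set, the three forming and breaking bonds have made 43% of their change in bond order on average. On the place of the saddle point along the path, the blind forecast that the transition state would be central holds: the transition state is central.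

Finally the energy, and here a convention is needed: energies are given in electronic energy at ωB97M-V/def2-TZVP//B3LYP-D3(BJ)/def2-SVP in the gas phase, unless something else is named, and a barrier is counted from the minimum at the reactant end of the path. The products lie at a reaction energy in electronic energy between the minima at the two ends of the path at ωB97M-V/def2-TZVP//B3LYP-D3(BJ)/def2-SVP in the gas phase that comes to 8.4 kcal/mol. The calculation finds a barrier in electronic energy above the minimum at the reactant end of the path at ωB97M-V/def2-TZVP//B3LYP-D3(BJ)/def2-SVP in the gas phase that comes to 53.0 kcal/mol. The blind forecast of 45.0 kcal/mol for the barrier in electronic energy above the minimum at the reactant end of the path at ωB97M-V/def2-TZVP//B3LYP-D3(BJ)/def2-SVP in the gas phase was 8.0 kcal/mol too low.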